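What bonds change in the step below, and what do two kinds of calculation give for its barrier, for its class and for a next step of that class?

In carbamic acid, `N[C:3](O)=[O:5]`, C3 is bonded to an amino group, to a hydroxyl group and, by a double bond, to O5, and it bears no hydrogen. In the imine `C/[N:6]=[CH:8]/C`, N6 bears a methyl group and is joined by a double bond to C8, and C8 bears a methyl group and one hydrogen. The two molecules meet in this step: `N[C:3](O)=[O:5].C/[N:6]=[CH:8]/C>>C[N:6]1[C:3](N)(O)[O:5][CH:8]1C`. What changes in this step is this: a carbon-nitrogen bond forms, a carbon-oxygen bond forms, a carbon-nitrogen double bond becomes a single bond and a carbon-oxygen double bond becomes a single bond; the class of this step holds steps that start from two molecules, taken from a public data set and computed anew, that share one pattern of such changes with it. Of a structure only the changing bonds, and which of them have an atom in common, decide on membership; 9 non-hydrogen atoms is the largest member's size.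

N6 of the imine is the atom that joins C3 of the acid, and O5 of the acid is the atom that joins C8 of the imine: N6-C3 forms and C8-O5 forms. In the same step C3-O5 drops to a single bond and C8-N6 drops to a single bond. At the saddle point the reacting atoms N6, C3, O5 and C8 form a ring of four atoms. New in the product `C[N:6]1[C:3](N)(O)[O:5][CH:8]1C` is a ring of four atoms, closed by the two new bonds: C3 now bears the amino group, the hydroxyl group, N6 and O5; C8 bears its methyl group, its hydrogen, O5 and N6; N6 bears its methyl group, C3 and C8.

Geometries from B3LYP-D3(BJ)/def2-SVP; on them electronic energies in the gas phase, barriers from the separated molecules. At M06-2X/def2-TZVP this step's barrier is 54.3 kcal/mol, at ωB97M-V/def2-TZVP 53.0 kcal/mol: a move by -1.3 kcal/mol. The 88 steps of its class computed alike show -1.5 kcal/mol in the median for that change, eight of ten between -2.3 kcal/mol and -0.9 kcal/mol: this step lies inside that span. What carries over to a next step computed alike is the barrier at M06-2X/def2-TZVP plus the class's median, with an allowance of 0.8 kcal/mol, as an estimate of the barrier at ωB97M-V/def2-TZVP: eight of ten or more of the counted steps lay inside. With nothing added this step's barriers at M06-2X/def2-TZVP and at ωB97M-V/def2-TZVP lie 1.3 kcal/mol apart; the sum with the median, 52.8 kcal/mol, is 0.2 kcal/mol off, within the allowance. This step is itself among the 88 steps counted.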